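The forecaster could see the structures, the bonds that change, the level and the medium. No energy, length or bond order of the calculation was in its view. The step as drawn is `C[C:9](=O)[NH:3][CH2:6][C:7](N)=O>>[NH:3]=[CH2:6].C[C:9](=O)[C:7](N)=O`. In the reactant `C[C:9](=O)[NH:3][CH2:6][C:7](N)=O`, the nitrogen N3 links the acetyl carbon C9 to the methylene carbon C6, and C6 carries the carboxamide carbon C7. The bond N3-C9 is an amide bond. C7-C9 forms, C6-C7 and N3-C9 break, and C6-N3 rises to a double bond. The reacting atoms N3, C6, C7 and C9 make a ring of four atoms at the transition state. C6 and N3 leave as `C=N`. C9 keeps its methyl group and its oxygen, C7 keeps its amino group and its oxygen, and these two carbons end up joined in `CC(=O)C(N)=O`.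

The forecaster pictured the acetyl carbon moving from N3 to C7 across the four-membered frame. It reasoned that such a four-center shift would suffer from poor orbital overlap. It reasoned that the amide bond at N3 would be costly to break. The forecaster argued that an imine and two adjacent carbonyl groups would be a poor trade for an amide and a carbon-carbon single bond. It thought the products should lie uphill of the reactant. The forecaster inferred the size of the barrier from these costs. It expected C7 to take up the migrating carbon only once C6-C7 had largely broken. The forecaster concluded that the transition state would be late, because the products should lie above the reactant in energy. The forecaster thought C6-C7 would be the longer of the two breaking bonds, since nothing should hold it. It reasoned that N3-C9 would resist stretching and stay shorter, though clearly broken.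

The calculation locates a transition state with a single imaginary frequency of 730i cm-1. Of the stretching of the three forming and breaking bonds in the imaginary mode, C7-C9 makes up 50%. For the energies, barriers are counted from the minimum at the reactant end of the path; unless something else is named they are given in electronic energy, in the gas phase, at M06-2X/def2-TZVP//B3LYP-D3(BJ)/def2-SVP. The whole step comes out with a 38.0 kcal/mol reaction energy in electronic energy between the minima at the two ends of the path at M06-2X/def2-TZVP//B3LYP-D3(BJ)/def2-SVP in the gas phase. The climb to the saddle point comes to a 97.9 kcal/mol barrier in electronic energy above the minimum at the reactant end of the path at M06-2X/def2-TZVP//B3LYP-D3(BJ)/def2-SVP in the gas phase. The blind forecast of 70.0 kcal/mol for the barrier in electronic energy above the minimum at the reactant end of the path at M06-2X/def2-TZVP//B3LYP-D3(BJ)/def2-SVP in the gas phase was 27.9 kcal/mol too low.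

The geometry comes next. The carbon-carbon bond C6-C7 goes from a C6-C7 distance of 1.54 Å at the reactant end of the path to a C6-C7 distance of 2.26 Å at the transition state. The forecast of 2.10 Å for C6-C7 was 0.16 Å too short. The amide bond N3-C9 goes from an N3-C9 distance of 1.36 Å at the reactant end of the path to an N3-C9 distance of 1.60 Å at the transition state. The forecast of 1.90 Å for N3-C9 was 0.30 Å too long. The optimised structures place C7-C9 at a C7-C9 distance of 1.98 Å, against a C7-C9 distance of 1.55 Å at the product end of the path.

The electronic picture needs a definition: the bond orders are of Wiberg's kind, in the IAO basis and the charges are IAO charges, at B3LYP-D3(BJ)/def2-SVP. The saddle point has a bond order of 0.43 for C7-C9 at the transition state and a bond order of 1.42 for C6-N3. Of the two breaking bonds, the bond order of C6-C7 at the transition state, 0.23, is smaller than that of N3-C9, 0.71. On the methylene carbon, the computed values run from a charge of -0.19 e on C6 at the reactant end of the path to a charge of -0.03 e on C6 at the transition state. On C7, they run from a charge of 0.42 e on C7 at the reactant end of the path to a charge of 0.28 e on C7 at the transition state.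

How far each bond has come can now be stated. C7-C9 has made 48% of its change in bond order. C6-C7 has made 75% of its change in bond order, and N3-C9 has made 43% of its change in bond order. On average the three forming and breaking bonds stand at 55% of their change in bond order. Along the path the bonds change in one stage. As for the position of the saddle point on the path, the blind forecast that the transition state would be late does not hold: the transition state is central.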